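Note to self, reading the structures before touching any energy: `O=[c:1]1[o:2][c:8](-c2ccc(Cc3ccccc3)s2)[n:7][s:3]1>>O=[C:1]=[O:2].c1ccc(Cc2ccc([C:8]#[N+:7][S-:3])s2)cc1`. On the left is a five-membered ring, and going round it gives C1, O2, C8, N7, S3, then back to C1. C1 carries the exocyclic carbonyl oxygen and has O2 and S3 as its ring neighbours. C8 has O2 and N7 as its ring neighbours and carries the thiophene ring, which has a benzyl group at its other carbon next to sulfur. That thiophene sulfur, the methylene and the phenyl ring carry no labels, and they are drawn alike on both sides.

Two bonds break, C8-O2 and S3-C1. C1 leaves with O2 and the carbonyl oxygen, and C1-O2 rises to a double bond in the carbon dioxide. C8, N7 and S3 stay on the thiophene as an open chain. C8-N7 is drawn as a triple bond there, with a positive formal charge on N7 and a negative one on S3. One molecule goes in and two come out.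

As drawn, from left to right, this step is a loss of carbon dioxide from a 1,3,4-oxathiazol-2-one to a nitrile sulfide.

The saddle point and the minima on both sides were optimised at B3LYP-D3(BJ)/def2-SVP, and every other level below is a single point on those structures. What do I want to know? How high is the barrier to this ring opening and loss? What does the reaction energy come to? How far do these numbers differ from level to level?

A convention to keep in mind for everything that comes next: unless something else is named, an energy here is an electronic energy at B3LYP-D3(BJ)/def2-SVP in the gas phase, and a barrier is counted from the reactant at its lowest located minimum. The climb from the ring compound comes out as a 33.5 kcal/mol barrier in electronic energy above the reactant at its lowest located minimum at B3LYP-D3(BJ)/def2-SVP in the gas phase. Across the step, the calculation has a reaction energy of 13.3 kcal/mol in electronic energy between the separate, relaxed molecules of the two sides at B3LYP-D3(BJ)/def2-SVP in the gas phase.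

Now the basis set changes while the functional stays. This single point gives a 32.9 kcal/mol barrier in electronic energy above the reactant at its lowest located minimum at B3LYP-D3(BJ)/def2-TZVP//B3LYP-D3(BJ)/def2-SVP in the gas phase. For the two ends of the step it has a reaction energy of 10.9 kcal/mol in electronic energy between the separate, relaxed molecules of the two sides at B3LYP-D3(BJ)/def2-TZVP//B3LYP-D3(BJ)/def2-SVP in the gas phase. In electronic energy in the gas phase, the change from B3LYP-D3(BJ)/def2-SVP to B3LYP-D3(BJ)/def2-TZVP//B3LYP-D3(BJ)/def2-SVP moves the barrier, counted from the reactant at its lowest located minimum, by 0.6 kcal/mol, which counts as about the same.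

Next comes another functional on that same basis set. Here the climb is a 41.4 kcal/mol barrier in electronic energy above the reactant at its lowest located minimum at ωB97M-V/def2-TZVP//B3LYP-D3(BJ)/def2-SVP in the gas phase. The ends of the step stand at a reaction energy of 21.9 kcal/mol in electronic energy between the separate, relaxed molecules of the two sides at ωB97M-V/def2-TZVP//B3LYP-D3(BJ)/def2-SVP in the gas phase. In electronic energy in the gas phase, the change from B3LYP-D3(BJ)/def2-SVP to ωB97M-V/def2-TZVP//B3LYP-D3(BJ)/def2-SVP raises the barrier, counted from the reactant at its lowest located minimum, by 7.9 kcal/mol.

The remaining level pairs a third functional with the basis set of the optimisation. This single point yields a 40.6 kcal/mol barrier in electronic energy above the reactant at its lowest located minimum at ωB97X-D/def2-SVP//B3LYP-D3(BJ)/def2-SVP in the gas phase. Its figure for the ends of the step is a reaction energy of 18.0 kcal/mol in electronic energy between the separate, relaxed molecules of the two sides at ωB97X-D/def2-SVP//B3LYP-D3(BJ)/def2-SVP in the gas phase. In electronic energy in the gas phase, the change from B3LYP-D3(BJ)/def2-SVP to ωB97X-D/def2-SVP//B3LYP-D3(BJ)/def2-SVP raises the barrier, counted from the reactant at its lowest located minimum, by 7.1 kcal/mol.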